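A: The forecaster's first thought went to one bond. In the forecaster's view the weakest link should be the nitrogen-oxygen bond of the five-membered ring.

B: Put the step in front of us as drawn.

A: Here it is: `O=[N+]([O-])c1cccc(-c2cc[c:5](-[c:4]3[n:1][o:6][c:2](=O)[o:3]3)cn2)c1>>O=[C:2]=[O:6].O=[N+]([O-])c1cccc(-c2cc[c:5]([N:1]=[C:4]=[O:3])cn2)c1`

A: As drawn, from left to right, this step is a loss of carbon dioxide from a dioxazolone to an isocyanate (the Lossen type).

B: Which atoms are involved?

A: The ring is C4, N1, O6, C2 and O3, and it hangs on the pyridine carbon C5. C5-N1 forms, while C5-C4, N1-O6 and C2-O3 break. C2 and O6 leave as carbon dioxide. N1, C4 and O3 end up as the isocyanate group on C5.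

B: What height did the forecaster reason toward?

A: It reasoned that the barrier would be set mainly by the cost of stretching N1-O6 and beginning to open the ring. That cost would come before the migrating aryl group could stabilise the electron-poor nitrogen. The forecaster judged the migrating pyridyl group electron-poor, and it expected such a group to migrate less readily. The remote nitro group should add a further penalty through induction.

B: And the geometry of the saddle point?

A: The forecaster expected N1-O6 to be stretched beyond a normal single bond. It expected a milder elongation of C2-O3, and it reasoned that carbon dioxide would detach only once N1-O6 was largely gone. The forecaster reasoned that bond breaking would be partly advanced and that the migration would not, so it concluded that the transition state would be central.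

B: Then to the calculation. Begin with the two ring bonds.

A: The optimised reactant has N1-O6 measuring 1.40 Å at the reactant end of the path and C2-O3 measuring 1.38 Å. The saddle point then shows N1-O6 measuring 1.92 Å at the transition state. The forecast of 1.85 Å for N1-O6 is 0.07 Å shorter than the calculated value and counts as a hit. The second ring bond comes out with C2-O3 measuring 2.16 Å. The forecast of 1.60 Å for C2-O3 is 0.56 Å shorter than the calculated value.

B: What happens around the migrating carbon?

A: The structure there has C5-C4 measuring 1.52 Å and C5-N1 measuring 2.15 Å. Next comes C5-N1 measuring 1.38 Å at the product end of the path.

B: How far has each bond come, and what of the bonds that stay?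

A: Bond orders are Wiberg bond orders in the IAO basis and charges are IAO charges, at B3LYP-D3(BJ)/def2-SVP. The two carbon-oxygen bonds that stay show C4-O3 with a bond order of 1.51 at the transition state and O6-C2 with a bond order of 1.68. The charge runs from -0.30 e on O3 at the reactant end of the path to -0.47 e on O3 at the transition state. N1-O6 stands at 64% of its change in bond order, and C2-O3 stands at 82% of its change in bond order. C5-N1 stands at 14% of its change in bond order, and C5-C4 stands at 20% of its change in bond order. The four forming and breaking bonds have made 45% of their change in bond order on average. The blind forecast that the transition state would be central holds: the saddle point is central. The path runs in one stage.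

B: Now the energies. Where does the step end, and how high is the climb?

A: For the energies, energies are given in electronic energy at ωB97M-V/def2-TZVP//B3LYP-D3(BJ)/def2-SVP in the gas phase, unless something else is named, and a barrier is counted from the minimum at the reactant end of the path. The calculation places the step at a -41.7 kcal/mol reaction energy in electronic energy between the minima at the two ends of the path at ωB97M-V/def2-TZVP//B3LYP-D3(BJ)/def2-SVP in the gas phase. For the climb, in the calculation, the barrier in electronic energy above the minimum at the reactant end of the path in the gas phase, always with the saddle point and the minima on both sides as optimised at B3LYP-D3(BJ)/def2-SVP, comes to 41.8 kcal/mol at B3LYP-D3(BJ)/def2-SVP, 52.2 kcal/mol at M06-2X/6-31G(d), 49.2 kcal/mol at M06-2X/def2-TZVP, 48.7 kcal/mol at ωB97X-D/def2-SVP and 44.5 kcal/mol at ωB97M-V/def2-TZVP. The blind forecast of 34.0 kcal/mol for the barrier in electronic energy above the minimum at the reactant end of the path at ωB97M-V/def2-TZVP//B3LYP-D3(BJ)/def2-SVP in the gas phase lies 10.5 kcal/mol under the calculated value.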